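`O=[C:1]=[C:2](F)F.CC(C)([Si](C)(C)C)[C:9]#[CH:8]`

Two fluorines sit on C2 of the ketene `O=[C:1]=[C:2](F)F`, and its neighbour C1 carries the oxygen. In the alkyne `CC(C)([Si](C)(C)C)[C:9]#[CH:8]`, C8 is the end carbon and bears a hydrogen, while C9 bears a side chain: one carbon carrying two methyl groups and a trimethylsilyl group, which puts silicon two bonds away from C9. The product side is a single molecule, `CC(C)([Si](C)(C)C)[C:9]1=[CH:8][C:2](F)(F)[C:1]1=O`. The step drawn here, read from left to right, is a [2+2] cycloaddition of a ketene with an alkyne to a cyclobutenone.

Every atom of the two reactants is found in the product, and no by-product is drawn. C2-C8 is a new bond, joining the carbon with the two fluorines to the end carbon of the alkyne. C1-C9 is also new, joining the carbon that bears the oxygen to the carbon with the side chain. C2-C1, a double bond in the ketene, drops to a single bond. C9-C8 is a triple bond in the alkyne and a double bond in the product. The ring drawn in the product has four members, all carbon: C1, C2, C8 and C9. In the product, C2 has four single bonds, two to fluorine and two to carbon.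

One set of geometries, optimised at B3LYP-D3(BJ)/def2-SVP, serves both levels; by reaction energy is meant the difference between the separate, relaxed molecules of the two sides; electronic energies in the gas phase are used throughout. The reaction energy of this step is -71.5 kcal/mol at M06-2X/def2-TZVP, -75.1 kcal/mol at ωB97M-V/def2-TZVP: a shift of -3.6 kcal/mol. In this class, with 108 steps counted, the shift has its median at -3.8 kcal/mol; -4.7 kcal/mol to -2.8 kcal/mol holds eight of ten; not among those counted, this step lies inside that span. Given a further step of the class, take 3.8 kcal/mol off the value at M06-2X/def2-TZVP, and the result estimates that step's reaction energy at ωB97M-V/def2-TZVP, with a margin of 1.0 kcal/mol (how far that span reaches from its median); what the margin covers is the shift's spread among the counted steps, not the error of either level. For this step the rule yields -71.5 kcal/mol less 3.8 kcal/mol, that is -75.3 kcal/mol, where ωB97M-V/def2-TZVP gives -75.1 kcal/mol, 0.2 kcal/mol away, inside the margin; without the median shift the two values lie 3.6 kcal/mol apart.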